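My starting point is the drawing: `C/[CH:4]=[CH:1]/[CH:9]=[CH2:3].c1coc([CH:8]=[S:6])n1>>C[C@@H:4]1[CH:1]=[CH:9][CH2:3][C@H:8](c2ncco2)[S:6]1`. Two bonds have to form: C3-C8 and C4-S6. No bond breaks outright. C1-C4, C3-C9 and C8-S6 each drop to a single bond. C9-C1 rises to a double bond.

As drawn, from left to right, this step is a hetero-Diels-Alder reaction of a diene with a thiocarbonyl compound.

Partner A is `[CH2:3]=[CH:9]/[CH:1]=[CH:4]/C`, which bears C1, C3, C4 and C9, and partner B is `[S:6]=[CH:8]c1ncco1`, which bears S6 and C8.

What sits on the reacting atoms? C4 carries a methyl group. C3 is a methylene end. C8 carries a five-membered ring with oxygen and nitrogen in it. The new ring in the product holds six atoms: C3, C8, S6, C4, C1 and C9.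

I see four open questions. How far has each forming bond come at the saddle point? Which partner gives electrons? What does it cost to bend each partner into shape? How high is the barrier?

I go to the transition state. The reacting atoms there form a ring of six atoms, and the shape is endo. The optimised structure has lengths of 2.26 Å for C3-C8 and 2.50 Å for C4-S6 at the transition state. For scale, I take C3-C8 at 1.55 Å at the product end of the path and C4-S6 at 1.87 Å.

Lengths of two different kinds of bond need a common measure. Charges are IAO charges and bond orders are Wiberg bond orders in the IAO basis, at B3LYP-D3(BJ)/def2-SVP. The bond order of C3-C8 at the transition state, 0.33, and that of C4-S6, 0.33, are about the same. C4-S6 and C3-C8 are about equally far along at the transition state. The two forming bonds have made 32% of their change in bond order on average at the transition state, and the saddle point is early. The path runs in one stage. The saddle point has a single imaginary frequency of 344i cm-1, and of the stretching of the two forming bonds in the imaginary mode, C3-C8 makes up 82%.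

Now the electrons. On partner B, I compare a charge of -0.02 e on S6 at the reactant end of the path with a charge of -0.07 e on S6 at the transition state. On partner A, I compare a charge of -0.28 e on C3 at the reactant end of the path with a charge of -0.24 e on C3 at the transition state.

Now the energies. Here the level is ωB97M-V/def2-TZVP//B3LYP-D3(BJ)/def2-SVP in the gas phase, energies are told in electronic energy and a barrier is measured from the separated molecules, save where something else is named. I start with the cost of bending. The electronic distortion energy of partner A at B3LYP-D3(BJ)/def2-SVP in the gas phase, 14.9 kcal/mol, is larger than that of partner B, 5.5 kcal/mol. Against that cost stands an electronic interaction energy of -18.8 kcal/mol between the two distorted partners at the transition state at B3LYP-D3(BJ)/def2-SVP in the gas phase.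

How high is the climb? The calculation gives a barrier of 6.3 kcal/mol in electronic energy above the separated molecules at ωB97M-V/def2-TZVP//B3LYP-D3(BJ)/def2-SVP in the gas phase.

Where does the step end? It ends at a reaction energy of -42.2 kcal/mol in electronic energy between the separate, relaxed molecules of the two sides at ωB97M-V/def2-TZVP//B3LYP-D3(BJ)/def2-SVP in the gas phase.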